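At the reactant end of the path, before any bond has started to change, two separate molecules stand on the left of the drawn step: `CC(=O)[CH:8]=[N+:6]=[N-:2].CS(=O)(=O)[C:9](C)=[CH2:5]>>CC(=O)[C@H:8]1[N:6]=[N:2][CH2:5][C@@:9]1(C)S(C)(=O)=O`. As drawn, from left to right, this step is a 1,3-dipolar cycloaddition of a diazo compound to an alkene. The diazo compound `CC(=O)[CH:8]=[N+:6]=[N-:2]` holds a chain of three atoms, C8, N6 and N2. C8 is the diazo carbon; it carries one hydrogen and an acetyl group, whose carbonyl carbon is bonded directly to C8. N6, the middle atom of the chain, bears the formal positive charge. N2, the end atom, bears the formal negative charge and carries no substituent. The alkene `CS(=O)(=O)[C:9](C)=[CH2:5]` has its double bond between C9 and C5. C5 is a methylene end with two hydrogens. C9 bears no hydrogen and carries two groups: a methyl group and a methylsulfonyl group, attached through sulfur. Two bonds form in this step. The new bond C8-C9 joins the carbon bearing the acetyl group to the carbon bearing the methylsulfonyl group. The new bond N2-C5 joins the end nitrogen to the methylene carbon. C8-N6 drops to a single bond, and C9-C5 drops to a single bond. N6-N2 is drawn as a double bond on both sides of the reaction, and the formal charges of N6 and N2 are absent from the drawn product. That product, `CC(=O)[C@H:8]1[N:6]=[N:2][CH2:5][C@@:9]1(C)S(C)(=O)=O`, is a neutral ring of five atoms, read round as C8, N6, N2, C5 and C9. C8 still carries its hydrogen and its acetyl group. C9 still carries its methyl and methylsulfonyl groups and is now bonded to four atoms other than hydrogen. C5 is a ring methylene between N2 and C9. The acetyl group and the methylsulfonyl group stand on neighbouring ring carbons, and C8 and C9 are both drawn as stereocentres. At the saddle point the reacting atoms form a ring of five atoms, with the acetyl carbonyl group turned s-trans to the reacting C8-N6 double bond. Counted from the complex of the two partners, the energies are electronic, at B3LYP-D3(BJ)/def2-SVP in the gas phase; how far a bond has come is measured by the share made of its change in Wiberg bond order from end to end of the path. This step's barrier is 23.9 kcal/mol and its reaction energy -12.3 kcal/mol. The saddle point in numbers: C8-C9 2.23 Å (bond order 0.37) and N2-C5 2.08 Å (bond order 0.42). 40%: so far, on the mean, the two forming bonds have come at the saddle point; over 657 steps of the class, computed alike, the median is 34%, and the middle eight tenths run from 27% to 39%: this step lies at the upper edge of that span, within a point of its end. Up to a reaction energy of -23.3 kcal/mol, their median, these steps make up the more downhill half, with saddle points at a median of 32%; the other half at 37%: in this class the bonds have come less far at the saddle points of the more downhill steps; this step is of the less downhill half. Three classes, computed alike and ordered by their median reaction energies, each with that median and, behind it, the median of how far the bonds have come at its saddle points: 223 steps of the kind a 1,3-dipolar cycloaddition of a nitrone to an alkyne: -43.3 kcal/mol, 31%; this step's own class, 657 steps: -23.3 kcal/mol, 34%; 32 steps of the kind a [2+2] cycloreversion of a cyclobutanone to a ketene and an alkene: +22.7 kcal/mol, 52%. In this step's class the bonds have come within 7 points of the class's median in eight of ten or more of the steps: so much to allow for on a next step of the class; less far the more downhill that next step is. At the more reliable ωB97M-V/def2-TZVP the median reaction energy for this step's class would be about -31 kcal/mol in place of -23.3 kcal/mol.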